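Two bonds form in `C1CC1[N+:3](=[CH2:1])[O-:8].O=C/[CH:2]=[CH:7]/C(F)(F)F>>O=C[C@H:2]1[CH2:1][N:3](C2CC2)[O:8][C@@H:7]1C(F)(F)F`: C1-C2 and O8-C7. C1-N3 drops to a single bond, and C2-C7 drops to a single bond. C1 is the methylene end of the dipole. N3 carries the cyclopropyl group and the formal positive charge, and O8 carries the formal negative charge. On the alkene, C2 bears the formyl group and C7 the trifluoromethyl group. C1, N3, O8, C7 and C2 make up the new ring of the drawn product.

As drawn, from left to right, this step is a 1,3-dipolar cycloaddition of a nitrone to an alkene.

The transition state has the exo shape, with the formyl group s-trans to the C2-C7 double bond, and its reacting atoms form a ring of five atoms. This one saddle point can be quoted as several numbers. How high does it stand in the plainest count? What does each further kind of energy make of it? And from which zero is it counted?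

Unless something else is named, an energy here is an electronic energy at ωB97M-V/def2-TZVP on geometries from B3LYP-D3(BJ)/def2-SVP in the gas phase and a barrier is counted from the separated molecules. The calculation gives the step an 8.3 kcal/mol barrier above the separated molecules, in electronic energy at ωB97M-V/def2-TZVP//B3LYP-D3(BJ)/def2-SVP in the gas phase.

What comes of this number once the vibrations of the molecules enter? Zero-point energy is the next kind, and the step shows a 9.7 kcal/mol barrier above the separated molecules, in electronic energy with zero-point energy at ωB97M-V/def2-TZVP//B3LYP-D3(BJ)/def2-SVP in the gas phase. Enthalpy then comes with a 9.1 kcal/mol barrier above the separated molecules, in enthalpy at ωB97M-V/def2-TZVP//B3LYP-D3(BJ)/def2-SVP in the gas phase. The step next carries a 23.2 kcal/mol barrier above the separated molecules, in free energy (harmonic, 1 atm) at ωB97M-V/def2-TZVP//B3LYP-D3(BJ)/def2-SVP in the gas phase. A separate treatment of the low modes brings a 23.8 kcal/mol barrier above the separated molecules, in free energy (low modes after Grimme, 1 atm) at ωB97M-V/def2-TZVP//B3LYP-D3(BJ)/def2-SVP in the gas phase.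

Which reference does a free energy stand on? The standard state of a free energy for dissolved molecules is the fixed reference concentration at which each species is counted, a molar concentration in place of a gas pressure. On that reference the step has a 21.3 kcal/mol barrier above the separated molecules, in free energy (harmonic, 1 M) at ωB97M-V/def2-TZVP//B3LYP-D3(BJ)/def2-SVP in the gas phase. The low modes treated separately give a 21.9 kcal/mol barrier above the separated molecules, in free energy (low modes after Grimme, 1 M) at ωB97M-V/def2-TZVP//B3LYP-D3(BJ)/def2-SVP in the gas phase.

Where does the count start? Two partners offer two zeros: the molecules apart, or the complex that they form. From the second zero the calculation finds an 11.2 kcal/mol barrier above the complex of the two partners, in electronic energy at ωB97M-V/def2-TZVP//B3LYP-D3(BJ)/def2-SVP in the gas phase. The free energy on the molar reference comes to a 13.5 kcal/mol barrier above the complex of the two partners, in free energy (harmonic, 1 M) at ωB97M-V/def2-TZVP//B3LYP-D3(BJ)/def2-SVP in the gas phase.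

How far apart do the two zeros lie? Counted from the complex of the two partners the barrier in electronic energy at B3LYP-D3(BJ)/def2-SVP in the gas phase is 5.5 kcal/mol higher than counted from the separated molecules. One caution: in a basis of this size each partner borrows the other's basis functions once the two are close, which lowers the complex and the transition state by a few kcal/mol against the separated molecules (basis-set superposition).

Where does the step lead? The step has a reaction energy that comes to -26.9 kcal/mol between the minima at the two ends of the path, in electronic energy at ωB97M-V/def2-TZVP//B3LYP-D3(BJ)/def2-SVP in the gas phase. The path shows a reaction energy that comes to -20.1 kcal/mol between the minima at the two ends of the path, in electronic energy at B3LYP-D3(BJ)/def2-SVP in the gas phase.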